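Question: which bonds change in the step `CCOC(=O)[C:4](COC/[CH:9]=[CH:1]/[CH:2]=[CH2:3])=[CH2:7]>>CCOC(=O)[C@:4]12COC[C@@H:9]1[CH:1]=[CH:2][CH2:3][CH2:7]2`, and what barrier belongs to it?

As drawn, from left to right, this step is an intramolecular Diels-Alder reaction.

The ethyl ester group sits on C4, and C4 is doubly bonded to the methylene end C7. C4 also carries the first methylene group of a tether, which runs through an ether oxygen and a second methylene group to C9. Three atoms therefore link C4 to C9. C9 is one end of the diene, whose carbons run C9, C1, C2, C3. C9, C1 and C2 each carry one hydrogen, and C3 is a methylene end. As drawn, the tether and C2 stand trans across C1-C9. The diene carries no substituent other than the tether, and the double bond between C4 and C7 carries its ester group and tether on C4 alone.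

Two bonds form. C3-C7 joins the two methylene ends, and C9-C4 joins the tether-bearing carbon of the diene to the ester-bearing carbon. C2-C1 rises to a double bond. C3-C2 drops to a single bond, C1-C9 drops to a single bond, and C7-C4 drops to a single bond. The ethyl ester group and the ether oxygen keep their bonds as drawn. The saddle point of this step has the shape trans, with the ester carbonyl group s-cis to the reacting C7-C4 double bond.

The product `CCOC(=O)[C@@:4]12[CH2:7][CH2:3][CH:2]=[CH:1][C@H:9]1COC2` holds a new six-membered carbocycle, fused along C4-C9 to a new five-membered ring that contains the ether oxygen. C4 now bears the ester group, C7, C9 and a tether methylene group. C9 bears C1, C4, the other tether methylene group and one hydrogen.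

Electronic energies in the gas phase, barriers from the reactant at its lowest located minimum; both levels on geometries from B3LYP-D3(BJ)/def2-SVP.

From M06-2X/def2-TZVP to ωB97M-V/def2-TZVP this step's barrier goes from 24.3 kcal/mol to 24.0 kcal/mol: by -0.3 kcal/mol.

Over 329 steps of the class, computed alike, that change has a median of +0.2 kcal/mol; its middle eight tenths run from -0.2 kcal/mol to +0.7 kcal/mol: this step lies under the lower end of that span.

The class's median move, +0.2 kcal/mol, is small: what counts on a next step of this class computed alike is the allowance: the barrier at M06-2X/def2-TZVP with the median added came within 0.5 kcal/mol of the barrier at ωB97M-V/def2-TZVP in eight of ten or more of these steps.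

For this step the sum is 24.5 kcal/mol and the barrier at ωB97M-V/def2-TZVP 24.0 kcal/mol: 0.5 kcal/mol apart, within the allowance.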